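`FC(F)(F)[C:8]#[N+:3][O-:5].C/[N:6]=[CH:4]/CC(F)F>>C[N:6]1[C:8](C(F)(F)F)=[N:3][O:5][C@@H:4]1CC(F)F`

`FC(F)(F)[C:8]#[N+:3][O-:5].C/[N:6]=[CH:4]/CC(F)(F)F>>C[N:6]1[C:8](C(F)(F)F)=[N:3][O:5][C@H:4]1CC(F)(F)F`

One class holds both reactions shown: taken from left to right as drawn, either one is a 1,3-dipolar cycloaddition of a nitrile oxide to an imine.

One atom is exchanged between the two reactions: the end carbon of the side chain of the imine bears a hydrogen atom and two fluorine atoms in the difluoromethyl member, and three fluorine atoms in the trifluoromethyl member. Two molecules stand on the left-hand side of each reaction. The nitrile oxide, identical in both members, is a chain of C8, N3 and O5, with a trifluoromethyl group on C8, a triple bond C8-N3, a formal positive charge on N3 and a formal negative charge on O5. The imine has a methyl group on N6, a double bond N6-C4, and a hydrogen atom and the side chain on C4. One molecule stands on the right-hand side: a neutral five-membered ring of N6, C8, N3, O5 and C4. In both members, two bonds are new there, C8-N6 and O5-C4. C8-N3 is drawn as a double bond on this side, and N6-C4 drops to a single bond; the formal charges on N3 and O5 are gone. The changed group has one place on both sides: at the end of the side chain, joined to C4 through a methylene carbon. That methylene carbon stands next to C4, an atom whose bonds change, and the changed group stands one atom further off.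

The reaction energies compared are electronic ones, from the single level B3LYP-D3(BJ)/def2-SVP; both reaction energies are defined alike: the difference between the separate, relaxed molecules of the two sides, with the left-hand side subtracted; the structures of reactants and products were optimised once, in the gas phase, and both media use them; reaction energies are ranked with their signs, the more negative being the lower, and not ranked at 1.0 kcal/mol or less apart.

The reaction energies in the gas phase are -45.8 kcal/mol (the difluoromethyl member) and -45.1 kcal/mol (the trifluoromethyl member), 0.7 kcal/mol from each other: no lower member is named.

For the reaction energy in a conductor-like polarizable continuum model of acetonitrile the calculation returns -46.7 kcal/mol for the difluoromethyl member and -45.5 kcal/mol for the trifluoromethyl member; the difference comes to 1.2 kcal/mol, and the lower value belongs to the difluoromethyl member.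

The trifluoromethyl member's reaction energy less the difluoromethyl member's equals the energy of an exchange on paper, in which the trifluoromethyl member's reaction runs forwards and the difluoromethyl member's backwards.

The step from the gas phase to the conductor-like model of acetonitrile changes the reaction energy of the difluoromethyl member by -0.9 kcal/mol and that of the trifluoromethyl member by -0.4 kcal/mol; the difference reads +0.7 kcal/mol in the gas phase and +1.2 kcal/mol in the conductor-like model of acetonitrile and so changes by 0.5 kcal/mol.

In this class, where 81 pairs of 67 reactions are counted, one reaction energy shifts by 0.7 kcal/mol and a pair's difference by 0.7 kcal/mol (median sizes); in eight pairs out of ten the difference changes by 1.4 kcal/mol at most; a lower member can be named in the gas phase in 67 pairs: in the conductor-like model of acetonitrile the same member is lower in 66, the other in none, and the call is too close in 1; the pairs counted for the class include this pair.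

Looking ahead to the next pair of this class, the difference in the gas phase serves as the estimate in the conductor-like model of acetonitrile, to within 1.4 kcal/mol eight times out of ten; in 66 of the 67 ranked pairs the lower member stays the same; in this class one reaction energy alone shifts no more than a difference changes: 0.7 kcal/mol against 0.7 kcal/mol in the median; agreement between the two settings is counted; the accuracy of the continuum model is a separate matter.

For this pair the rule is off by 0.5 kcal/mol, a miss within the 1.4 kcal/mol that covers eight pairs in ten; in the gas phase no lower member can be named, while in the conductor-like model of acetonitrile the difluoromethyl member lies lower.

How often such an estimate holds was counted on some computed cases of the class; for further cases it may hold less often.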